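`C[CH2:5][OH:4].C[C:7](CC(F)F)=[O:2]>>C[CH:5]=[O:4].C[C@H:7](CC(F)F)[OH:2]`

`C[CH2:5][OH:4].COC(=O)OC[C:7](C)=[O:2]>>C[CH:5]=[O:4].COC(=O)OC[C@H:7](C)[OH:2]`

The two reactions drawn here belong to one class: read from left to right, each is an uncatalysed transfer of two hydrogens from an alcohol to a carbonyl group.

Ethanol is the same in both reactions, and so is the reacting end of its partner: a ketone whose carbonyl carbon C7, double-bonded to O2, carries a methyl group on one side and a methylene carbon on the other. In ethanol, C5 holds the oxygen O4 and the hydrogen H5, and H4 sits on O4. The difluoromethyl member and the methoxycarbonyloxy member have the same bond changes. H5-C5 and O4-H4 break, while H5-C7 and H4-O2 form. C5-O4 rises to a double bond and C7-O2 drops to a single bond. The one group that is changed stands on the methylene carbon bonded to C7. In the difluoromethyl member it is a difluoromethyl group, attached through its carbon, which bears two fluorines. In the methoxycarbonyloxy member it is a methoxycarbonyloxy group, attached through an oxygen. In each case the methylene carbon lies between the group and C7, and the group sits on no reacting atom. Both reactions give acetaldehyde, with C5 and O4 as its carbonyl group. The partner becomes a secondary alcohol: C7 bears the former H5 and the hydroxyl group made of O2 and the former H4, and the changed group stays on its methylene carbon.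

Gaps of 1.0 kcal/mol or less are left uncalled; both kinds of energy rest on the geometries computed at B3LYP-D3(BJ)/def2-SVP, and the harmonic frequencies are computed there too; for either member a barrier is the height above the separated molecules; every barrier below is computed at B3LYP-D3(BJ)/def2-SVP in the gas phase; a free energy here means 298.15 K and an ideal gas at 1 atm for every molecule; at the saddle point the two molecules move as one: of two molecules' translation and rotation only one molecule's is left, and the free energy counts that loss where the electronic energy does not. In electronic energy the barrier is 20.9 kcal/mol for the difluoromethyl member and 20.1 kcal/mol for the methoxycarbonyloxy member, a gap of 0.8 kcal/mol: too close to call. The difluoromethyl member's barrier stands at 30.9 kcal/mol and the methoxycarbonyloxy member's at 29.7 kcal/mol in free energy: the two lie 1.2 kcal/mol apart, and the methoxycarbonyloxy member has the lower barrier. The barriers move by +10.0 kcal/mol for the difluoromethyl member and by +9.6 kcal/mol for the methoxycarbonyloxy member between electronic energy and free energy; the gap between the two, counted as the methoxycarbonyloxy member's barrier less the difluoromethyl member's, changes from -0.8 kcal/mol to -1.2 kcal/mol, by 0.4 kcal/mol. With 250 pairs of 226 reactions of this class counted, a gap moves by 0.5 kcal/mol in the median where a barrier moves by 9.8 kcal/mol (sizes alone), and by 0.9 kcal/mol or less in eight pairs of ten; where the gap is called in electronic energy, in 136 pairs, the order holds in free energy in 110, turns in none and is too close to call in 26; this pair is one of those counted. If a further pair of this class is in question, what the gap is in electronic energy serves as the estimate in free energy, and eight of ten stay within 0.9 kcal/mol of that; against a gap's 0.5 kcal/mol, a barrier's own median move is 9.8 kcal/mol: twice as much or more; the 0.9 kcal/mol comes from the spread of the gaps' moves and says nothing of the error of the harmonic treatment. Worked on this pair: a move of 0.4 kcal/mol, within the allowance of 0.9 kcal/mol; too close to call in electronic energy, the pair's order is called in free energy: the methoxycarbonyloxy member has the lower barrier.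

How often such an estimate holds was counted on some computed cases of the class; for further cases it may hold less often.

Outside that comparison, on the same geometries, the more reliable ωB97M-V/def2-TZVP gives electronic barriers of 29.9 kcal/mol for the difluoromethyl member and 28.9 kcal/mol for the methoxycarbonyloxy member.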